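As drawn, the reactant `C[C@:1](N)([O:4]O)[C@H:3](N)[OH:9]` carries its two reacting carbons side by side. C1 bears a methyl group, an amino group and the hydroperoxy group, which is attached through O4. C3 bears a hydrogen, an amino group and the hydroxyl group, whose oxygen is O9. In the product `C[C@@:1](N)([OH:9])[C@@H:3](N)[O:4]O` the two oxygen substituents have traded places. C1-O4 breaks and C3-O9 breaks, while C1-O9 forms and C3-O4 forms. The link between the two carbons is drawn the same on both sides, and the reacting atoms form a ring of four atoms at the transition state.

From the structures alone, a forecaster expected a costly exchange, reasoning that four sigma bonds would be partly broken at once. The forecaster argued that each amino group could feed lone-pair density into the carbon losing its oxygen, and that the methyl group on C1 would add some further help. The barrier was still expected to stay high. On the sequence, the forecaster judged the bond from C1 to the hydroperoxy oxygen to be the weakest of the four, and it reasoned that a carbon with methyl and amino substituents would best tolerate positive character. The hydroxyl oxygen on C3 was expected to move afterwards, so the forecaster pictured a single transition state with the two parts of the exchange staggered into two stages. The forecaster reasoned that reactant and product are near-mirror partners, so the transition state should lie near the middle.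

Two conventions are needed to follow the path. Throughout, by bond order is meant the Wiberg bond order in the IAO basis. For what follows, energies are given in electronic energy at B3LYP-D3(BJ)/def2-SVP in the gas phase, unless something else is named, and a barrier is counted from the minimum at the reactant end of the path.

The place to look on the way up is the midpoint of the stretch, where all four contacts between carbon and oxygen can be inspected at once: at 50% of the stretch of the path in which the bonds change the electronic energy at B3LYP-D3(BJ)/def2-SVP in the gas phase is 55.0 kcal/mol above the minimum at the reactant end of the path, with C1-O9 at 2.07 Å (bond order 0.14), C3-O4 at 2.29 Å (0.08), C1-O4 at 2.38 Å (0.21), C3-O9 at 1.59 Å (0.74). Where does the saddle point stand relative to this? In the calculation, the transition state comes at 62% of the stretch of the path in which the bonds change. On its character, the blind forecast that the transition state would be central holds: judged by how far the bond changes have come, the transition state is central.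

The height of that saddle point is the next question. The path itself has a barrier of 63.5 kcal/mol in electronic energy above the minimum at the reactant end of the path at B3LYP-D3(BJ)/def2-SVP in the gas phase. A single-point energy on the same geometry yields a barrier of 66.8 kcal/mol in electronic energy above the minimum at the reactant end of the path at ωB97M-V/def2-TZVP//B3LYP-D3(BJ)/def2-SVP in the gas phase. The blind forecast of 42.0 kcal/mol for the barrier in electronic energy above the minimum at the reactant end of the path at B3LYP-D3(BJ)/def2-SVP in the gas phase was 21.5 kcal/mol too low.

Beyond the summit the interest shifts to the two new contacts, O9 with C1 and O4 with C3, and to what remains of the old ones: at 74% of the stretch of the path in which the bonds change the electronic energy at B3LYP-D3(BJ)/def2-SVP in the gas phase is 54.7 kcal/mol above the minimum at the reactant end of the path, with C1-O9 at 1.86 Å (bond order 0.52), C3-O4 at 1.90 Å (0.50), C1-O4 at 2.50 Å (0.02), C3-O9 at 2.00 Å (0.22).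

How are the four bond changes distributed over the stretch? For the bond to the hydroperoxy oxygen, C1-O4 reaches half of its change at 27% of the stretch of the path in which the bonds change. The two forming bonds can be treated as a pair: along the path C3-O4 and C1-O9 change together. With regard to the sequence, the blind forecast that C1-O4 would change before C3-O4 along the path holds: along the path C1-O4 changes before C3-O4. Concerning the overall shape of the profile, the forecast that the path would run in two stages does not hold: the path runs in one stage.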